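A: Start with the methyl member as drawn: `C/[N:2]=[CH:3]/[C:7](C)=[CH:9]\[O:5][SiH:1](C)C>>C[N:2](/[CH:3]=[C:7](/C)[CH:9]=[O:5])[SiH:1](C)C`. On the left, the silicon sits on O5 and bears two methyl groups and a hydrogen. C9 and C3 each carry a hydrogen, and N2 carries a methyl group.

B: What has to happen to those atoms?

A: N2-Si1 forms and O5-Si1 breaks. Along the chain, N2-C3 drops to a single bond and C3-C7 rises to a double bond. C7-C9 drops to a single bond and C9-O5 rises to a double bond.

B: And the one change between the two members?

A: It is the group on C7, the middle carbon of the chain. The second member carries a difluoromethyl group there: `C/[N:2]=[CH:3]/[C:7](=[CH:9]\[O:5][SiH:1](C)C)C(F)F`. Neither silicon bond touches C7, whose neighbours in the chain are C3 and C9.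

B: What would one expect from that position?

A: The forecaster pictured a silicon bridged between O5 and N2 with cationic character at the transition state. It reasoned that the chain would carry the compensating electron excess, with surplus density on O5, C7 and N2. C7 should therefore become partially negative. The methyl group should do nothing to stabilize that charge. The difluoromethyl group should stabilize it and should also leave the reactant less well stabilized. The forecaster expected the difluoromethyl member to have the lower barrier. The gap should be attenuated because the charge would be shared with the two heteroatoms.

B: And the barriers?

A: Barriers are counted from the reactant at its lowest located minimum; unless something else is named they are given in electronic energy, in the gas phase, at ωB97M-V/def2-TZVP//B3LYP-D3(BJ)/def2-SVP. The blind forecast that the difluoromethyl member would have the lower barrier holds: the barrier in electronic energy above the reactant at its lowest located minimum at ωB97M-V/def2-TZVP//B3LYP-D3(BJ)/def2-SVP in the gas phase for the difluoromethyl member, 4.2 kcal/mol, is lower than that for the methyl member, 7.5 kcal/mol.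

B: The size of the gap?

A: The blind forecast of 1.8 kcal/mol for the gap by which the difluoromethyl member would lie below the other, both barriers taken in electronic energy above the reactant at its lowest located minimum at ωB97M-V/def2-TZVP//B3LYP-D3(BJ)/def2-SVP in the gas phase, came out 1.5 kcal/mol too small, which counts as a hit.

B: Put it as one step from member to member.

A: In the calculation, going from the methyl group to the difluoromethyl group on C7, the barrier in electronic energy above the reactant at its lowest located minimum at ωB97M-V/def2-TZVP//B3LYP-D3(BJ)/def2-SVP in the gas phase of the difluoromethyl member lies 3.3 kcal/mol below that of the methyl member.

B: Now the transition states. What do the reacting atoms and bonds look like in each?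

A: Bond orders are Wiberg bond orders in the IAO basis and charges are IAO charges, at B3LYP-D3(BJ)/def2-SVP. The two members are about the same in the mean share of their change in bond order that the two forming and breaking bonds have made, the charge on N2, the charge on O5, the charge on Si1 and the synchronicity, all at the transition state.

B: Take the silicon bonds, methyl member first.

A: At the transition state of the methyl member, O5-Si1 is less advanced than N2-Si1.

B: And with the difluoromethyl group on C7?

A: At the transition state of the difluoromethyl member, N2-Si1 is further along than O5-Si1.

B: Where do the saddle points stand on the path?

A: The transition state is central in both members.

B: Where does the step end?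

A: The reaction energy in electronic energy between the separate, relaxed molecules of the two sides at ωB97M-V/def2-TZVP//B3LYP-D3(BJ)/def2-SVP in the gas phase for the difluoromethyl member, 0.8 kcal/mol, is lower than that for the methyl member, 4.4 kcal/mol.

B: How far does the effect on the barrier hang on the method?

A: The geometry's functional alone gives this comparison: the barrier in electronic energy above the reactant at its lowest located minimum at B3LYP-D3(BJ)/def2-SVP in the gas phase for the methyl member, 4.8 kcal/mol, and that for the difluoromethyl member, 3.9 kcal/mol, are about the same.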